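In the azomethine imine `C[N+:9](=[CH2:2])[N-:5]C(=O)C(F)(F)F`, a methyl group sits on N9, which carries the formal positive charge, and a trifluoroacetyl group sits on N5, which carries the formal negative charge. Next to N9 stands C2, a methylene end joined to N9 by a double bond. The alkene `CS(=O)(=O)[C:8](C)=[CH2:3]` has two different ends: C3 is a methylene end, and C8 bears both a methylsulfonyl group and a methyl group. The right side of the arrow holds one molecule, `CS(=O)(=O)[C@:8]1(C)[CH2:2][N:9](C)[N:5](C(=O)C(F)(F)F)[CH2:3]1`. The step drawn here, read from left to right, is a 1,3-dipolar cycloaddition of an azomethine imine to an alkene.

Two new bonds appear on the product side. C2-C8 forms between the methylene end of the azomethine imine and the substituted end of the alkene. N5-C3 forms between the negatively charged nitrogen of the azomethine imine and the methylene end of the alkene. C2-N9 drops to a single bond, and C8-C3 drops to a single bond. The drawing shows no pair of atoms losing its connection altogether. The product is drawn neutral, with a five-membered ring. C8 is drawn with a defined configuration, as a stereocentre carrying the methylsulfonyl group and the methyl group along with its new bond to C2. N5 now holds C3 as well as N9 and the trifluoroacetyl group.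

Energies, geometries and harmonic frequencies alike come from B3LYP-D3(BJ)/def2-SVP, gas phase; throughout this class two molecules become one; both reaction energies are taken between the separate, relaxed molecules of the two sides, the reactant side's energy being taken off the product side's. A correction of +4.7 kcal/mol leads from this step's reaction energy of -48.6 kcal/mol in electronic energy to -43.9 kcal/mol with zero-point energy. The correction is a change in zero-point energy, the energy that every vibration keeps even at absolute zero: two molecules end as one, so free motion has turned into further vibrations, and the product side holds more zero-point energy. Whatever the class, over 22,029 computed steps in which two molecules become one, the largest with 28 non-hydrogen atoms, the median of the corrections is +4.5 kcal/mol and four in five fall between +3.4 kcal/mol and +5.6 kcal/mol; without a class to go by, the estimate is the electronic reaction energy plus 4.5 kcal/mol, give or take 1.1 kcal/mol. That margin comes from the classes counted, most of them cycloadditions, and holds less often outside them. Narrowed to this class (238 counted steps) the median correction is +4.7 kcal/mol and four in five fall between +4.3 kcal/mol and +5.1 kcal/mol; the step told here stands inside that range. On a further step of the class the estimate of the reaction energy with zero-point energy is its electronic reaction energy plus 4.7 kcal/mol, give or take 0.4 kcal/mol (how far that range reaches from its median); the two margins come from how far the corrections scatter; the error of the level itself is in neither. On this step, by the count of molecules alone, -48.6 kcal/mol plus 4.5 kcal/mol gives -44.1 kcal/mol, 0.2 kcal/mol from the computed -43.9 kcal/mol: inside the count's margin of 1.1 kcal/mol. With the class's median, -48.6 kcal/mol plus 4.7 kcal/mol, the estimate for this step, -43.9 kcal/mol, meets the computed value to the tenth; of the two the class's rule lands nearer.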